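`CC(C)(C)[C:9]1=[C:7](Cl)[CH2:5][O:4][C:1](=O)[CH2:6]1`

A tert-butyl group stands on C9 and a chlorine on C7, the two carbons of the ring double bond in the reaction `CC(C)(C)[C:9]1=[C:7](Cl)[CH2:5][O:4][C:1](=O)[CH2:6]1>>CC(C)(C)[C:9]([C:7](Cl)=[CH2:5])=[CH2:6].O=[C:1]=[O:4]`. The step drawn here, read from left to right, is a retro-hetero-Diels-Alder loss of carbon dioxide from a 3,6-dihydro-2-pyranone to a diene. The reactant, `CC(C)(C)[C:9]1=[C:7](Cl)[CH2:5][O:4][C:1](=O)[CH2:6]1`, is a six-membered cyclic ester with one ring oxygen. Its ring runs from the carbonyl carbon C1 through O4 to the methylene carbon C5, on to C7 and C9, and back through the methylene carbon C6 to C1. The product side holds two separate molecules: the diene `[CH2:5]=[C:7](Cl)[C:9](=[CH2:6])C(C)(C)C` and carbon dioxide, `O=[C:1]=[O:4]`. The diene is an open chain of four carbons, C6, C9, C7 and C5, with methylene ends at C6 and C5. Two bonds break: C6-C1 and C5-O4. No pair of atoms that stands apart in the reactant is bonded on the product side. C6-C9, C7-C5 and O4-C1 each rise to a double bond, while C9-C7 drops to a single bond. C1 departs with O4 and its carbonyl oxygen as the carbon of carbon dioxide. Each reaction energy is taken between the separate, relaxed molecules of the two sides; the energies are electronic, in the gas phase; the geometries come from B3LYP-D3(BJ)/def2-SVP and stay the same at both levels. For this step the calculation gives a reaction energy of 3.2 kcal/mol at B3LYP-D3(BJ)/def2-SVP and of -3.6 kcal/mol at B3LYP-D3(BJ)/def2-TZVP: a shift of -6.8 kcal/mol; the two levels give the reaction energy opposite signs. Within the class, over 492 counted steps, the median shift is -6.4 kcal/mol and eight of ten fall between -7.1 kcal/mol and -5.9 kcal/mol; this step is among those counted and lies inside that span. For a further step of this class, take 6.4 kcal/mol off the value at B3LYP-D3(BJ)/def2-SVP, and the result estimates its reaction energy at B3LYP-D3(BJ)/def2-TZVP, allowing 0.7 kcal/mol (how far the span above reaches from its median); that margin is on the change of level alone. Applied to this step, the rule turns 3.2 kcal/mol into -3.2 kcal/mol (less 6.4 kcal/mol); at B3LYP-D3(BJ)/def2-TZVP the calculation gives -3.6 kcal/mol, 0.4 kcal/mol away, inside the margin.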